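`COC[C@H:6](C)[CH2:3][N+:2](C)(C)[CH2-:9]`

Look at three bonds, H6-C9, H6-C6 and C3-N2, in this reaction: `COC[C@H:6](C)[CH2:3][N+:2](C)(C)[CH2-:9]>>C[N:2](C)[CH3:9].COC[C:6](C)=[CH2:3]`. As drawn, from left to right, this step is an alpha',beta elimination of a free ammonium ylide over five centres, the ylide carbon taking the beta hydrogen, giving an alkene and a tertiary amine.

What is the reactant? It is a neutral molecule with two opposite formal charges on neighbouring atoms. N2 is a quaternary nitrogen with a positive formal charge, and it bears two methyl groups, the methylene C3 and C9. C9 is a methylene end with a negative formal charge. And what lies beyond C3? C3 is joined to C6, a stereocentre as drawn, which bears H6, a methyl group and a methoxymethyl group. You can now trace the five centres along the chain: C9, N2, C3, C6 and H6.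

What changes? H6-C9 forms, H6-C6 breaks, C3-N2 breaks, and C6-C3 rises to a double bond. C9 is now a methyl group, and N2 is the neutral nitrogen of a tertiary amine with three methyl groups. The new alkene has a terminal methylene at C3, and C6 bears the methyl and methoxymethyl groups.

Both barriers count from the reactant at its lowest located minimum, at B3LYP-D3(BJ)/def2-SVP in the gas phase, with geometries and harmonic frequencies of that level; in this class one molecule passes through the saddle point. Zero-point energy is what a molecule's vibrations keep at absolute zero; a barrier takes in its change from starting point to saddle point. This step's barrier is 5.4 kcal/mol in electronic energy and 3.8 kcal/mol with zero-point energy: a correction of -1.6 kcal/mol. The corrections of 35 counted steps of the class have a median of -3.2 kcal/mol; four fifths lie from -4.0 kcal/mol to -1.6 kcal/mol; the step told here lies at the upper end of that range. The electronic barrier of a further step, lowered by 3.2 kcal/mol, estimates the barrier with zero-point energy; the margin, 1.6 kcal/mol, was enough for at least four in five counted steps. On this step the rule predicts 2.2 kcal/mol, the calculation finds 3.8 kcal/mol, 1.6 kcal/mol away, inside the margin.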